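Look at what sits around the reacting atoms here: an azide group on a carbonyl carbon, and next to that carbonyl a methylene carbon carrying an isopropoxy oxygen. Here is the reaction as drawn: `CC(C)O[CH2:4][C:9](=O)[N:8]=[N+:5]=[N-:1]>>CC(C)O[CH2:4][N:8]=[C:9]=O.[N:5]#[N:1]`. As drawn, from left to right, this step is a Curtius rearrangement.

Which atoms do you need to keep track of? C4 is the methylene carbon: it carries the ether oxygen, two hydrogens and C9. C9 is the carbonyl carbon, double-bonded to its oxygen and single-bonded to C4 and N8. N8 is the azide nitrogen attached to C9, and it is double-bonded to N5. N5 carries the formal positive charge and is double-bonded in turn to N1, the terminal nitrogen, which carries the formal negative charge. The isopropyl group and the ether oxygen keep all their bonds.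

What has to break? Two bonds: C4-C9, which ties the methylene carbon to the carbonyl carbon, and N8-N5, which ties the inner azide nitrogen to the other two atoms of the chain's end. What has to form? One bond, C4-N8. Two other bonds change order in the same step: C9-N8 rises to a double bond, and N5-N1, drawn double, becomes a triple bond.

What do you have at the end? Two molecules. One is an isocyanate: C4 now bears N8 in place of C9, and C9 bears two double bonds, to N8 and to its oxygen. The other is dinitrogen, made up of N5 and N1, with no formal charge on either atom. How high is the barrier for this step?

Counted from the reactant at its lowest located minimum: electronic energies, gas phase, geometries from B3LYP-D3(BJ)/def2-SVP throughout. This step's barrier is 35.6 kcal/mol at B3LYP-D3(BJ)/def2-SVP and 29.8 kcal/mol at B3LYP-D3(BJ)/def2-TZVP: it moves by -5.8 kcal/mol. The class's own record, 203 steps computed alike: a median move of -5.7 kcal/mol, eight of ten from -6.8 kcal/mol to -5.2 kcal/mol: this step lies inside that span. In eight of ten or more of these steps the class's median, added to the barrier at B3LYP-D3(BJ)/def2-SVP, gave the barrier at B3LYP-D3(BJ)/def2-TZVP to within 1.1 kcal/mol: on a next step of the class computed alike allow for that much. Tried on this step: 29.9 kcal/mol expected, 29.8 kcal/mol found at B3LYP-D3(BJ)/def2-TZVP: off by 0.1 kcal/mol, inside the allowance.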